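`C[O:5][C:6](=[O:7])/[C:2](N)=[CH:8]/N`

Two bonds carry this step: C8-O5 forms and C6-O5 breaks. The methoxy oxygen O5 leaves the ester carbon C6 and ends up on C8, the alkene carbon that bears an amino group and a hydrogen. The starting material is `C[O:5][C:6](=[O:7])/[C:2](N)=[CH:8]/N`, and what comes out is `C[O:5][C@@H:8](N)[C:2](N)=[C:6]=[O:7]`. In the drawings, C2-C8 drops to a single bond and C6-C2 rises to a double bond, so C6 ends as the middle atom of a cumulated unit between C2 and O7. C8 becomes a carbon with four different neighbours. At the saddle point the reacting atoms form a ring of four atoms: O5, C6, C2 and C8.

A synthetic chemist wants to know what such a methoxy shift costs. How high is the climb, and how much does the number move when the same structures are handed to another level? As a convention for what comes next, the level is B3LYP-D3(BJ)/def2-SVP in the gas phase and the energies are given in electronic energy, unless something else is named; a barrier is counted from the minimum at the reactant end of the path. The saddle point and the minima on both sides were optimised at that level; every other level is a single point on those structures.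

For the climb, the calculation gives a barrier of 55.5 kcal/mol in electronic energy above the minimum at the reactant end of the path at B3LYP-D3(BJ)/def2-SVP in the gas phase. Leaving out the dispersion term, the calculation gives a barrier of 56.4 kcal/mol in electronic energy above the minimum at the reactant end of the path at B3LYP/def2-SVP//B3LYP-D3(BJ)/def2-SVP in the gas phase. The next level gives a barrier of 58.9 kcal/mol in electronic energy above the minimum at the reactant end of the path at M06-2X/def2-TZVP//B3LYP-D3(BJ)/def2-SVP in the gas phase. The last one gives a barrier of 55.9 kcal/mol in electronic energy above the minimum at the reactant end of the path at ωB97M-V/def2-TZVP//B3LYP-D3(BJ)/def2-SVP in the gas phase.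

Where does the product lie against the starting ester? The calculation gives a reaction energy of 43.3 kcal/mol in electronic energy between the minima at the two ends of the path at B3LYP-D3(BJ)/def2-SVP in the gas phase. The dispersion-free variant gives a reaction energy of 44.3 kcal/mol in electronic energy between the minima at the two ends of the path at B3LYP/def2-SVP//B3LYP-D3(BJ)/def2-SVP in the gas phase. Then come a reaction energy of 40.7 kcal/mol in electronic energy between the minima at the two ends of the path at M06-2X/def2-TZVP//B3LYP-D3(BJ)/def2-SVP in the gas phase and a reaction energy of 40.5 kcal/mol in electronic energy between the minima at the two ends of the path at ωB97M-V/def2-TZVP//B3LYP-D3(BJ)/def2-SVP in the gas phase.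

Now the shifts of the barrier, in the same order of levels. As for the dispersion term, at B3LYP-D3(BJ)/def2-SVP, in electronic energy, the D3(BJ) dispersion term moves the barrier, counted from the minimum at the reactant end of the path, by 0.8 kcal/mol, which counts as about the same. In electronic energy in the gas phase, the change from B3LYP-D3(BJ)/def2-SVP to M06-2X/def2-TZVP//B3LYP-D3(BJ)/def2-SVP raises the barrier, counted from the minimum at the reactant end of the path, by 3.4 kcal/mol. In electronic energy in the gas phase, the change from B3LYP-D3(BJ)/def2-SVP to ωB97M-V/def2-TZVP//B3LYP-D3(BJ)/def2-SVP moves the barrier, counted from the minimum at the reactant end of the path, by 0.3 kcal/mol, which counts as about the same.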